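The reaction `O=c1o[cH:8][cH:4][c:6](-c2ccccc2)[cH:1]1.FC(F)(F)[C:2]#[CH:9]>>O=C1O[C@H:8]2[CH:4]=[C:6](c3ccccc3)[C@@H:1]1[CH:9]=[C:2]2C(F)(F)F` makes two new bonds, C1-C9 and C8-C2, and breaks none outright. The step drawn here, read from left to right, is a Diels-Alder reaction of a 2-pyrone with an alkyne. The pyrone is a six-membered ring of five carbons and one oxygen, with a carbonyl group on the ring carbon next to that oxygen. From the carbonyl carbon the ring runs through C1, C6, C4 and C8 to the ring oxygen. C1 and C8, the two reacting atoms of the pyrone, each carry one hydrogen; C1 is bonded to the carbonyl carbon and C8 to the ring oxygen. C6 carries a phenyl group. In the alkyne, C9 is the terminal carbon with one hydrogen, and C2 carries the trifluoromethyl group. In the drawn pyrone, C1-C6 and C4-C8 are double bonds; each drops to a single bond, while C6-C4 rises to a double bond. The triple bond C9-C2 drops to a double bond. In the product, C1 and C8 are each bonded to four atoms, one of them hydrogen, and both are drawn with a defined configuration. They are the bridgehead carbons of a bicyclic lactone, joined by three links of two atoms each: C6 and C4, C9 and C2, and the carbonyl carbon with the ring oxygen. The trifluoromethyl group on C2 now stands one bond from C8. The structures are the gas-phase ones throughout, and a solvent model is laid on them in single-point calculations; barriers are told in electronic energy, at B3LYP-D3(BJ)/def2-SVP; each barrier stands above the separated molecules. This step's barrier stands at 14.2 kcal/mol in the gas phase and at 14.7 kcal/mol in a conductor-like polarizable continuum model of toluene; the shift with the change of medium is +0.5 kcal/mol. Among the steps counted for the class, 389 in all, eight of ten shifts lie from +0.3 kcal/mol to +1.2 kcal/mol, around a median of +0.7 kcal/mol; this step is one of the counted; it lies within that span. When a further step of the class is taken up, add 0.7 kcal/mol to the value in the gas phase, and the result estimates that step's barrier in the conductor-like model of toluene; the margin that goes with the estimate is 0.5 kcal/mol, the span's greatest distance from the median; that margin is on the change of medium alone; the margin of this class is larger than half of its median shift (0.5 kcal/mol against 0.7 kcal/mol): in eight of ten counted steps the barrier shifts the same way, by +0.3 kcal/mol at one end and +1.2 kcal/mol at the other. With this step's own numbers the rule reads 14.2 kcal/mol plus 0.7 kcal/mol, or 14.9 kcal/mol; computed in the conductor-like model of toluene, the barrier is 14.7 kcal/mol; the gap, 0.2 kcal/mol, lies inside the margin; the barrier in the gas phase, left as it is, lies 0.5 kcal/mol from the value computed in the conductor-like model of toluene.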